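`C/[N:7]=[CH:9]/[CH:4]=[CH:1]\[O:2][SiH:8](C)C`

Two bonds are at stake here: N7-Si8 has to form and O2-Si8 has to break, and you can read both off the reaction as drawn: `C/[N:7]=[CH:9]/[CH:4]=[CH:1]\[O:2][SiH:8](C)C>>C[N:7](/[CH:9]=[CH:4]\[CH:1]=[O:2])[SiH:8](C)C`.

As drawn, from left to right, this step is a 1,5-shift of a silyl group from oxygen to nitrogen.

What do you have on the left? The reactant is an open chain: N7 carries a methyl group and is double-bonded to C9, C9 is joined to C4, C4 is double-bonded to C1, and C1 holds O2, which bears Si8. That makes an imine at one end and a silyl enol ether at the other. And on the right? The product is an aldehyde at the O2 end and an enamine at the N7 end. Which other bonds change in the drawing? N7-C9 drops to a single bond, C9-C4 rises to a double bond, C4-C1 drops to a single bond, and C1-O2 rises to a double bond. What sits on the silicon? Si8 carries one hydrogen and two methyl groups.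

The energies are electronic, in the gas phase; reaction energies are differences between the reactant and the product, each at its lowest located minimum; both levels are run on one set of geometries, from B3LYP-D3(BJ)/def2-SVP.

The reaction energy of this step is -0.8 kcal/mol at B3LYP-D3(BJ)/def2-SVP, 0.3 kcal/mol at B3LYP-D3(BJ)/def2-TZVP: a shift of +1.1 kcal/mol; the reaction energy's sign turns between the two levels.

For this class (38 counted steps), shifts run from +1.1 kcal/mol to +2.2 kcal/mol in eight cases of ten, with a median of +1.5 kcal/mol; not among those counted, this step lies at the lower end of that span.

As to a further step of the class, the reaction energy at B3LYP-D3(BJ)/def2-TZVP is estimated as the one at B3LYP-D3(BJ)/def2-SVP plus 1.5 kcal/mol; 0.7 kcal/mol is the margin, as far as that span reaches from the median; the margin tells how well the one level can stand in for the other in this class, not how accurate either is.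

This step by the rule: -0.8 kcal/mol plus 1.5 kcal/mol comes to 0.7 kcal/mol; the value computed at B3LYP-D3(BJ)/def2-TZVP is 0.3 kcal/mol; the two values lie 0.4 kcal/mol apart, inside the margin; if the 1.5 kcal/mol is left out, the gap comes to 1.1 kcal/mol.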